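In `CC(=O)[N-:4][N+:2](C)=[CH2:8].COC[CH:5]=[CH2:1]>>COC[C@H:5]1[N:4](C(C)=O)[N:2](C)[CH2:8][CH2:1]1`, the new bonds C8-C1 and N4-C5 form, while C8-N2 and C1-C5 each drop to a single bond. As drawn, from left to right, this step is a 1,3-dipolar cycloaddition of an azomethine imine to an alkene. The reactant on the left is an open chain of C8, N2 and N4. C8 is a methylene end, joined by a double bond to N2, and N2 bears the formal positive charge and a methyl group. N4 bears the formal negative charge and an acetyl group. The reactant on the right is a terminal alkene: C1 is its methylene end, and C5 carries one hydrogen and a methoxymethyl group. The product carries no formal charge on N2 or N4 and contains a saturated five-membered ring with the atom order N2, C8, C1, C5, N4. C8 and C1 each bear two hydrogens, and the acetyl group stands on ring atom N4. C5 is a stereocentre in the drawn product, bearing a hydrogen and the methoxymethyl group beside its two ring bonds. All barriers rest on electronic energies from B3LYP-D3(BJ)/def2-SVP; the geometries are those optimised in the gas phase, and a solvent model enters by single-point energies on them; barriers are heights above the separated molecules. This step's numbers are for its exo transition state, which lies above the endo one. This step has a barrier of 7.7 kcal/mol in a conductor-like polarizable continuum model of acetonitrile and one of 7.1 kcal/mol in the SMD (solvation model based on density) continuum model of acetonitrile: the change of model shifts the barrier by -0.6 kcal/mol. Across the 247 steps counted in this class, the median of the shifts is -0.7 kcal/mol, and -1.2 kcal/mol to -0.4 kcal/mol is the span of eight in ten; this step, itself counted, lies within that span. When a further step of the class is taken up, its barrier in the conductor-like model of acetonitrile less 0.7 kcal/mol stands for the one in the SMD model of acetonitrile; the margin that goes with the estimate is 0.5 kcal/mol (so far does the span reach from its median); the margin takes up the spread of the shift: how near a continuum model comes to a real solvent is another matter; with 0.5 kcal/mol of margin on 0.7 kcal/mol, eight cases of ten share the sign of the shift, while its size runs from -1.2 kcal/mol to -0.4 kcal/mol. With this step's own numbers the rule reads 7.7 kcal/mol less 0.7 kcal/mol, or 7.0 kcal/mol; the calculation in the SMD model of acetonitrile gives 7.1 kcal/mol; the two lie 0.1 kcal/mol apart, inside the margin; without the 0.7 kcal/mol of the rule the gap is 0.6 kcal/mol.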